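Student: How does `C=[C:8]([C:2]([NH2:7])=O)[C:5](=O)O` come apart into `NC(=O)O` and `C=C=C=O`, and in what sequence do its bonds change?

Tutor: Begin with the bookkeeping of bonds. One new bond, C5-N7, forms. Two bonds, C5-C8 and C2-N7, break. Here is the whole reaction with its labels: `C=[C:8]([C:5](=O)O)[C:2](=O)[NH2:7]>>O=[C:5](O)[NH2:7].C=[C:8]=[C:2]=O`. Now read the reactant as drawn. C8 is the substituted carbon of the alkene, and it carries two groups: the acid carbon C5 and the amide carbon C2. N7 is the amino nitrogen, and it is attached to C2. In the products N7 is attached to C5, and C5 has left C8. What stays behind keeps C8 and C2 joined, and C2-C8 rises to a double bond. Trace the reacting atoms round: C8 to C5, C5 to N7, N7 to C2, C2 to C8. That is a ring of four atoms, so the amino group passes from one carbonyl carbon to the other across this ring.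

The drawing leaves three things open. Do the three bonds change in one go, or does one trail the others? Where on the path does the transition state lie? How high is the barrier?

Two conventions come ahead of any number. On the energies, what follows is electronic energy at B3LYP-D3(BJ)/def2-SVP in the gas phase wherever nothing else is named, with each barrier counted from the minimum at the reactant end of the path. On the bonds, by bond order is meant the Wiberg bond order in the IAO basis.

Now walk along the path, watching the distance from N7 to C5 and the two bonds that are to be lost. At the start of the walk, 1% into the stretch of the path in which the bonds change, the electronic energy at B3LYP-D3(BJ)/def2-SVP in the gas phase stands at 18.1 kcal/mol above the minimum at the reactant end of the path; C5-N7 is 2.43 Å long (bond order 0.03), C5-C8 is 1.50 Å long (0.95), C2-N7 is 1.39 Å long (1.14).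

Next, look at the middle of the path and ask where the nitrogen stands between its two carbons, and what has become of the link between C5 and C8. In the calculation, 49% into that stretch the energy stands at 74.6 kcal/mol; C5-N7 is 1.64 Å long (bond order 0.64), C5-C8 is 1.58 Å long (0.82), C2-N7 is 1.86 Å long (0.58).

Compare the entries of those two points yourself, bond by bond; that is the useful habit here.

As for the sequence, along the path C5-C8 lags behind C5-N7. The same question for the other breaking bond has its own answer: along the path C5-C8 lags behind C2-N7.

Where is the top of the climb? The calculation finds that the transition state comes at 66% of the stretch of the path in which the bonds change, and judged by how far the bond changes have come, the transition state is late.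

That leaves the height. For this path the calculation gives a barrier of 81.3 kcal/mol in electronic energy above the minimum at the reactant end of the path at B3LYP-D3(BJ)/def2-SVP in the gas phase. With the energy taken again on the same geometries, it gives a barrier of 80.2 kcal/mol in electronic energy above the minimum at the reactant end of the path at ωB97M-V/def2-TZVP//B3LYP-D3(BJ)/def2-SVP in the gas phase.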